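`C#[C:6][C:8]1(C)[O:7][CH:4]1[N:3]=[CH2:1]`

Let us begin with what is on the board. C8 carries a methyl group and an ethynyl group, and it sits in a three-membered ring with O7 and C4. C4 bears one hydrogen and the nitrogen N3, and N3 is doubly bonded to the methylene end C1. Here is the reaction as drawn: `C#[C:6][C:8]1(C)[O:7][CH:4]1[N:3]=[CH2:1]>>C#[C:6][CH2:1]/[N:3]=[CH:4]\[C:8](C)=[O:7]`.

We compare the two sides. The alkyne carbon C6 leaves C8 and ends up on C1, so C1-C6 forms and C8-C6 breaks. The ring opens as C4-O7 breaks, and O7 remains on C8 as a ketone oxygen, so C8-O7 rises to a double bond. Along the chain, C4-N3 rises to a double bond and C1-N3 drops to a single bond.

How might these events be ordered? The forecaster reasoned that the three-membered ring was the weak point. From the structures one would expect C4-O7 to break first, with the lone pair on N3 helping to carry the charge developing at C4. The forecaster reasoned that the opened ring would then set up the shift of C6 from C8 to C1. It expected one transition state with two recognisable stages, ring opening and then migration. The forecaster judged that the transition state would sit midway along the path. The forecaster argued that charge separation would push the barrier up and that help from the nitrogen would soften it.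

Now we go to the calculation, where energies are given in electronic energy at B3LYP-D3(BJ)/def2-SVP in the gas phase, unless something else is named, and a barrier is counted from the minimum at the reactant end of the path. Likewise, the bond orders are of Wiberg's kind, in the IAO basis and the charges are IAO charges. Three bonds go on the board to watch, C4-O7, C8-C6 and C1-C6, and in the calculation 1% into the stretch of the path in which the bonds change, the electronic energy at B3LYP-D3(BJ)/def2-SVP in the gas phase stands at 11.1 kcal/mol above the minimum at the reactant end of the path; C1-C6 is 2.59 Å long (bond order 0.03), C8-C6 is 1.46 Å long (1.02), C4-O7 is 1.57 Å long (0.81).

Where does the transition state lie? The transition state lies at 50% of the stretch of the path in which the bonds change. The blind forecast that the transition state would be central holds: judged by how far the bond changes have come, the transition state is central.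

How high does the path go? The calculation gives a barrier in electronic energy above the minimum at the reactant end of the path at B3LYP-D3(BJ)/def2-SVP in the gas phase that comes to 42.3 kcal/mol. Next to it stands a barrier in electronic energy above the minimum at the reactant end of the path at ωB97M-V/def2-TZVP//B3LYP-D3(BJ)/def2-SVP in the gas phase that comes to 49.7 kcal/mol. As for the height, the blind forecast of 33.0 kcal/mol for the barrier in electronic energy above the minimum at the reactant end of the path at B3LYP-D3(BJ)/def2-SVP in the gas phase came out 9.3 kcal/mol too low.

Do the three bonds change together or one after the other? C4-O7 is half changed at 31% of the stretch of the path in which the bonds change, C1-C6 is half changed at 56% of that stretch, and C8-C6 is half changed at 71% of that stretch. Along the path C4-O7 changes before C1-C6, and along the path C8-C6 lags behind C1-C6. Turning to the sequence: the blind forecast that C4-O7 would change before C8-C6 along the path holds: along the path C4-O7 changes before C8-C6. The forecast that the path would run in two stages does not hold: the path runs in one stage.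

We turn back to C1-C6, C8-C6 and C4-O7 on the far side of the summit: 77% into the stretch of the path in which the bonds change, the electronic energy at B3LYP-D3(BJ)/def2-SVP in the gas phase stands at 23.4 kcal/mol above the minimum at the reactant end of the path; C1-C6 is 1.58 Å long (bond order 0.89), C8-C6 is 1.85 Å long (0.42), C4-O7 is 2.21 Å long (0.10).

At 77% of that stretch the path is not yet at its end: the energy there lies 40.0 kcal/mol above the minimum at the product end of the path. The step as a whole has a reaction energy of -16.6 kcal/mol in electronic energy between the minima at the two ends of the path at B3LYP-D3(BJ)/def2-SVP in the gas phase.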